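I start with the ring of six reacting atoms, where the bonds change, and I write the reaction down: `c1csc(/[CH:8]=[CH:5]/[CH:6]=[CH2:9])c1.N#C/[CH:2]=[CH:4]/C#N>>N#C[C@@H:2]1[CH2:9][CH:6]=[CH:5][C@@H:8](c2cccs2)[C@H:4]1C#N`. The step drawn here, read from left to right, is a Diels-Alder reaction. I read the labels with care. C2 and C4 each carry a cyano group. C8 carries the thiophene ring. C9 is the methylene end of the chain. Two bonds form, C9-C2 and C8-C4. C9-C6, C5-C8 and C2-C4 each drop to a single bond. C6-C5 rises to a double bond. That closes the ring.

Now the open questions. How high is the saddle point? Which number do I call the barrier, when one saddle point carries several? Which way does each kind of energy move it, and how far? Where does the step end?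

I fix my zero and my kind of energy: barriers are counted from the separated molecules; unless something else is named they are given in electronic energy, in the gas phase, at ωB97M-V/def2-TZVP//B3LYP-D3(BJ)/def2-SVP. The bare number comes next. I take a barrier of 14.8 kcal/mol at ωB97M-V/def2-TZVP//B3LYP-D3(BJ)/def2-SVP in the gas phase, in electronic energy, above the separated molecules as my starting line.

Now I add the zero-point term. The calculation has a barrier of 16.6 kcal/mol at ωB97M-V/def2-TZVP//B3LYP-D3(BJ)/def2-SVP in the gas phase, in electronic energy with zero-point energy, above the separated molecules.

Enthalpy is my next stop. Here the barrier, counted from the separated molecules, moves by 1.0 kcal/mol, which counts as about the same, when enthalpy takes the place of electronic energy at B3LYP-D3(BJ)/def2-SVP in the gas phase.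

Free energy is the next kind, and I commit to the harmonic form. I write down a barrier of 29.7 kcal/mol at ωB97M-V/def2-TZVP//B3LYP-D3(BJ)/def2-SVP in the gas phase, in free energy (harmonic, 1 atm), above the separated molecules.

In the treatment after Grimme, each vibration's entropy lies between that of a harmonic oscillator and that of a free rotor, the softer the vibration the closer to the rotor, while zero-point energy and enthalpy stay harmonic. That treatment gives a barrier of 30.5 kcal/mol at ωB97M-V/def2-TZVP//B3LYP-D3(BJ)/def2-SVP in the gas phase, in free energy (low modes after Grimme, 1 atm), above the separated molecules.

Now I change the standard state and keep each treatment. The harmonic form gives a barrier of 27.8 kcal/mol at ωB97M-V/def2-TZVP//B3LYP-D3(BJ)/def2-SVP in the gas phase, in free energy (harmonic, 1 M), above the separated molecules. The low-mode form stands at a barrier of 28.6 kcal/mol at ωB97M-V/def2-TZVP//B3LYP-D3(BJ)/def2-SVP in the gas phase, in free energy (low modes after Grimme, 1 M), above the separated molecules.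

One question remains. The step leads to `N#C[C@H:4]1[C@H:2](C#N)[CH2:9][CH:6]=[CH:5][C@H:8]1c1cccs1`, a six-membered ring with its double bond at C6-C5. I close on the energy of that step. The step has a -32.3 kcal/mol reaction energy at B3LYP-D3(BJ)/def2-SVP in the gas phase, in electronic energy, between the minima at the two ends of the path. It ends with a -40.5 kcal/mol reaction energy at ωB97M-V/def2-TZVP//B3LYP-D3(BJ)/def2-SVP in the gas phase, in electronic energy, between the minima at the two ends of the path.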